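`Clc1ccc(/[CH:4]=[S+:7]/[O-:1])cc1.C[C:6]#[CH:2]>>C[C:6]1=[CH:2][C@H:4](c2ccc(Cl)cc2)[S:7][O:1]1`

`Clc1ccc(/[CH:4]=[S+:7]/[O-:1])cc1.Cl[C:6]#[CH:2]>>Clc1ccc([C@H:4]2[S:7][O:1][C:6](Cl)=[CH:2]2)cc1`

The pair shown is made of two reactions of a single class: from left to right as drawn, a 1,3-dipolar cycloaddition of a sulfine (a thiocarbonyl oxide) to an alkyne each time.

The methyl member and the chloro member start from one and the same sulfine, `Clc1ccc(/[CH:4]=[S+:7]/[O-:1])cc1`: C4 carries a hydrogen and a para-chlorophenyl group and is double-bonded to S7, and S7, formally positive, is bonded to O1, formally negative. Beside it on the left-hand side stands an alkyne, `C[C:6]#[CH:2]` in the methyl member and `Cl[C:6]#[CH:2]` in the chloro member, with the triple bond C2-C6 and a hydrogen on C2. The right-hand side of each member is one molecule, a ring of five atoms running C4, S7, O1, C6, C2. Two bonds form: C4-C2 and O1-C6. C4-S7 drops to a single bond, and C2-C6 is a double bond on the right-hand side. No drawn bond is lost, and the formal charges on S7 and O1 are gone. The one changed group is the substituent on C6: a methyl group in the methyl member, a chlorine atom in the chloro member. On the left-hand side it sits directly on C6, an alkyne carbon whose bonds change; on the right-hand side it sits on the same atom, now a ring carbon bonded to O1 and double-bonded to C2.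

Which member has the lower, that is the more negative, reaction energy is said only for differences above 1.0 kcal/mol; one definition serves both members: right-hand side less left-hand side, taken between the separate, relaxed molecules of the two sides; what is compared throughout is the electronic reaction energy in the gas phase; the four numbers rest on the structures optimised at B3LYP-D3(BJ)/def2-SVP.

For the reaction energy at B3LYP-D3(BJ)/def2-SVP the calculation returns -62.5 kcal/mol for the methyl member and -66.5 kcal/mol for the chloro member, so that the chloro member lies 4.0 kcal/mol lower.

The reaction energies at B3LYP-D3(BJ)/def2-TZVP are -45.2 kcal/mol (the methyl member) and -49.5 kcal/mol (the chloro member); the two differ by 4.3 kcal/mol, with the chloro member the lower.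

Subtracting the methyl member's reaction energy from the chloro member's gives the energy of a formal exchange: the chloro member's reaction forwards, the methyl member's backwards.

On going from B3LYP-D3(BJ)/def2-SVP to B3LYP-D3(BJ)/def2-TZVP the reaction energy of the methyl member shifts by +17.3 kcal/mol, the one of the chloro member by +17.0 kcal/mol; the difference was -4.0 kcal/mol and becomes -4.3 kcal/mol: a change of 0.3 kcal/mol.

In this class, where 566 pairs of 461 reactions are counted, by size, reaction energies shift by 18.9 kcal/mol in the median and differences change by 0.6 kcal/mol; eight in ten differences change by no more than 1.3 kcal/mol; a lower member is named at B3LYP-D3(BJ)/def2-SVP in 435 pairs; at B3LYP-D3(BJ)/def2-TZVP that member stays lower in 389, gives way in none, and the call is too close in 46; this pair was itself counted.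

If the pair is a new one of this class, the difference at B3LYP-D3(BJ)/def2-TZVP can be put equal to the one at B3LYP-D3(BJ)/def2-SVP, a rule that is off by 1.3 kcal/mol or less eight times out of ten; the ranking is kept in 389 of 435 ranked pairs; single reaction energies are shifted at least twice as much, 18.9 kcal/mol against 0.6 kcal/mol in the median; the 1.3 kcal/mol reflects how the differences scatter, not how accurate either level is.

For this pair the rule is off by 0.3 kcal/mol, a miss within the 1.3 kcal/mol that covers eight pairs in ten; and the chloro member keeps the lower reaction energy from B3LYP-D3(BJ)/def2-SVP to B3LYP-D3(BJ)/def2-TZVP.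

How often such an estimate holds was counted on some computed cases of the class; for further cases it may hold less often.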